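Look at what sits on the reacting atoms in `O=[C:3]1[CH2:6][C:1](c2ccoc2)=[CH:4][CH2:5][O:9]1>>O=[C:3]=[O:9].c1cc([C:1](=[CH2:6])[CH:4]=[CH2:5])co1`. On the left stands a ring of six atoms, and it holds an ester group: C3 is the carbonyl carbon, bonded to the ring oxygen O9 and to the methylene carbon C6. O9 is bonded in turn to a second methylene carbon, C5. C5 is bonded to C4, a ring carbon with one hydrogen, and C4 is joined by the ring's carbon-carbon double bond to C1. C1 carries the furan ring and is bonded to C6, which closes the circle.

What does the right-hand side hold? Two molecules: carbon dioxide, `O=[C:3]=[O:9]`, and the diene `[CH2:5]=[CH:4][C:1](=[CH2:6])c1ccoc1`. Where do the atoms go? C3 and O9 leave with the carbonyl oxygen as carbon dioxide. C6, C1, C4 and C5 stay as a chain of four carbons, and the furan ring stays on C1.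

Which bonds must change? C6-C3 breaks on one side of the ester group, and C5-O9 breaks on the other. O9-C3 rises to a double bond, which gives C3 its two double bonds to oxygen. Along the chain, C6-C1 rises to a double bond, C4-C5 rises to a double bond, and C1-C4 drops to a single bond. Notice that no atom takes on a new bonding partner: each bond that changes its order joins atoms already bonded in the ring. The calculation treats all of this as a single step, with one saddle point between the ring and the two products. How high is that saddle point?

Each number in a solvent rests on single points at the gas-phase geometries, in electronic energy at B3LYP-D3(BJ)/def2-SVP, and is set against the gas phase; the barrier is counted from the minimum at the reactant end of the path; up to 0.5 kcal/mol counts as about the same. For the opening of this ring to the two products, the calculation finds a barrier of 37.2 kcal/mol in the gas phase. With the conductor-like model, acetonitrile lowers the barrier by 3.8 kcal/mol; toluene lowers it by 1.9 kcal/mol. With SMD, acetonitrile lowers the barrier by 2.7 kcal/mol; toluene lowers it by 1.1 kcal/mol. Between the conductor-like model and SMD the barrier differs most for acetonitrile: by 1.1 kcal/mol, SMD's being the higher. Charges are IAO charges. The labelled atoms are the six ring atoms as drawn, C3, C6, C1, C4, C5 and O9: at them C6-C3 and C5-O9 break, C6-C1, C4-C5 and O9-C3 each rise to a double bond, and C1-C4 drops to a single bond. Signs aside, the labelled atoms bear 0.30 e more charge at the transition state than at the reactant end of the path. Of every 100 steps computed alike whose labelled atoms bear over 0.10 e more charge, signs aside, at the transition state, acetonitrile in the conductor-like model lowers the barrier in 64, leaves it about the same in 20 and raises it in 16: this step is one of the 64 with the lower barrier; in SMD acetonitrile lowers this step's barrier.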